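`[Au+:5]<-1(<-[C:3](#[C:2]1C)c1cccc(CCCNc2ccc(C(O)=O)cc2)c1[NH2:4])<-[P:1](c1c(cccc1)-c1ccccc1)(C(C)(C)C)C(C)(C)C>>[Au:5]([C:3]1=[C:2](C)[NH2+:4]c2c(CCCNc3ccc(C(=O)O)cc3)cccc21)<-[P:1](C(C)(C)C)(c1ccccc1-c1ccccc1)C(C)(C)C`

How high is the barrier to this ring closure? Start at the far end of the drawing, with the carboxylic acid on a benzene ring. At the para carbon of that ring stands a secondary amine, and a propyl chain leads from its nitrogen to a second benzene ring. On that ring the amino group N4 stands next to the chain, and the ring carbon on its other side holds the alkyne, with C3 on the ring and a methyl group on C2. The alkyne carbons C2 and C3 hold Au5 side-on. In the starting complex Au5 carries a biphenylyl di-tert-butylphosphine. Behind the energies and structures stands the neural network potential OrbMol v2. The whole holds one positive charge, and the counterion was left out. By the drawing, C2-N4 forms, and Au5-C2 breaks, closing a five-membered ring fused to the benzene ring. What happens here is the attack of an ortho heteroatom on an aryl alkyne bound to gold. The final form keeps Au5 on C3 and makes N4 an ammonium centre.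

The forecaster saw the structures, the type of step, the method and a remark on the start, but no number. The forecaster began with the phosphine, a strong donor that shielded the gold yet left the ring closure free, and judged that its donation took a little from alkyne activation while favouring the vinyl gold product. Gold had to slip along the alkyne towards C3, leaving C2 electrophilic and open to N4, and the forecaster counted the aryl group and the methyl as helpers, the methyl stabilising positive charge at C2 at the price of a little crowding. The forecaster judged N4 a weak nucleophile, its lone pair shared with the ring, and reasoned that the closure needed the alkyne to bend considerably, which pointed to a moderate barrier. The saddle point was pictured as fairly early to middling, with gold already well slipped. In the product, the forecaster weighed a new carbon-nitrogen sigma bond and a strong gold-carbon sigma bond against an ammonium centre at N4 with its charge held in one place. The flexible side chain offered some hydrogen-bond stabilisation in the forecaster's reckoning, and the verdict was a moderate exothermicity.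

Now turn to the calculation. OrbMol v2 approximates ωB97M-V/def2-TZVPD; a small network trained at this level on like steps corrected its electronic energies. Zero-point energy is left out of the electronic energies. The zero is the starting minimum, in gas-phase electronic energy. The step passes through a saddle point 8.8 kcal/mol above the start. A single initial conformer underlies the barrier. On the barrier the forecaster said 12.0 kcal/mol, which is 3.2 kcal/mol too high. The second minimum sits 13.0 kcal/mol below the first. For end minus start the forecast stood at -8.0 kcal/mol, 5.0 kcal/mol too high. 21.8 kcal/mol for the reverse step completes the energy picture.

Next come the bonds. C2-N4 is 2.27 Å at the top of the barrier and 1.51 Å in the final form. The guess for C2-N4 at the saddle point, 2.02 Å, turned out 0.25 Å too short. In the starting form Au5-C2 is 2.25 Å, at the top of the barrier 2.67 Å, in the final form 3.03 Å. For Au5-C2 in the transition structure the guess was 2.70 Å, 0.03 Å too long. Au5-C3 is 2.26 Å in the starting form, 2.12 Å at the top of the barrier and 2.07 Å in the final form. C3-C2 is 1.23 Å in the starting form, 1.26 Å at the top of the barrier and 1.33 Å in the final form. In the starting form the angle Au5-C3-C2 is 74°, at the top of the barrier 102°, in the final form 124°. The angle P1-Au5-C3 is 169° both at the top of the barrier and in the final form. Au5-P1 is 2.35 Å in the starting form, 2.33 Å at the top of the barrier and 2.34 Å in the final form. The other steps of the cycle were left out.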